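`CC(C)(C)[C:5]#[N+:6][N-:3]C.O=C[CH:8]=[CH2:9]`

How does the barrier of this ring closure change when the formyl group on the alkene carbon C8 is swapped for a methoxy group?

Let us begin with the drawings and read them slowly. The formyl member is `CC(C)(C)[C:5]#[N+:6][N-:3]C.O=C[CH:8]=[CH2:9]>>CC(C)(C)[C:5]1=[N:6][N:3](C)[C@H:8](C=O)[CH2:9]1`, and the methoxy member is `CC(C)(C)[C:5]#[N+:6][N-:3]C.CO[CH:8]=[CH2:9]>>CO[C@@H:8]1[N:3](C)[N:6]=[C:5](C(C)(C)C)[CH2:9]1`. Both start from the same partner, `C[N-:3][N+:6]#[C:5]C(C)(C)C`, with a tert-butyl group on C5 and a methyl group on N3, and N6 between these two atoms. In both reactions C5-C9 forms and N3-C8 forms. C9-C8 drops to a single bond, and C5 and N6 go from a triple bond as drawn to a double bond as drawn. The drawn product has a five-membered ring. C9 is the bare methylene end of the alkene. The one group that differs stands on C8, an atom that gains a bond, so the change sits directly on a reacting atom.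

Before any energy, we can ask what the swap should do. The forecaster pictured an electron-rich, nucleophilic dipole that would donate into the empty orbital of the alkene. It expected the formyl group to pull density out of the double bond and to lower that empty orbital. It reasoned that the methoxy group would push density into the double bond and make the orbital gap larger. The forecaster concluded that the formyl member would have the lower barrier, and it judged how wide that gap would be.

Unless the sentence names something else, read every energy as electronic energy at ωB97M-V/def2-TZVP on geometries from B3LYP-D3(BJ)/def2-SVP in the gas phase and every barrier as measured from the separated molecules. The blind forecast that the formyl member would have the lower barrier holds: the barrier in electronic energy above the separated molecules at ωB97M-V/def2-TZVP//B3LYP-D3(BJ)/def2-SVP in the gas phase for the methoxy member, 7.1 kcal/mol, is higher than that for the formyl member, -0.5 kcal/mol. On the size of the gap, the blind forecast of 5.0 kcal/mol for the gap by which the formyl member would lie below the other, both barriers taken in electronic energy above the separated molecules at ωB97M-V/def2-TZVP//B3LYP-D3(BJ)/def2-SVP in the gas phase, came out 2.6 kcal/mol too small. In the calculation, the barrier in electronic energy above the separated molecules at ωB97M-V/def2-TZVP//B3LYP-D3(BJ)/def2-SVP in the gas phase of the methoxy member lies 7.6 kcal/mol above that of the formyl member. The same two members also have a second pair of barriers: the barrier in electronic energy above the separated molecules at B3LYP-D3(BJ)/def2-SVP in the gas phase for the methoxy member, 2.8 kcal/mol, is higher than that for the formyl member, -5.2 kcal/mol.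

Now look at each transition state, one bond at a time. The group stands on C8, and the next bond to ask about is N3-C8. For this bond, N3-C8 at the transition state of the methoxy member, 2.45 Å, is shorter than that bond at the transition state of the formyl member, 2.58 Å. Then comes the other forming bond, at the methylene end: C5-C9 at the transition state of the formyl member, 2.30 Å, and that bond at the transition state of the methoxy member, 2.31 Å, are about the same.

Next we need a scale for how far the bonds have changed, and here bond orders are Wiberg bond orders in the IAO basis, at B3LYP-D3(BJ)/def2-SVP. On that scale, the transition state is early in both members. For the two forming bonds, the mean share of their change in bond order that the two forming bonds have made at the transition state of the formyl member, 17%, is smaller than that at the transition state of the methoxy member, 23%. Evenness is the next thing to look at, and the synchronicity at the transition state of the methoxy member, 0.85, is larger than that at the transition state of the formyl member, 0.68. Both paths end at the drawn products, where the reaction energy in electronic energy between the separate, relaxed molecules of the two sides at ωB97M-V/def2-TZVP//B3LYP-D3(BJ)/def2-SVP in the gas phase for the formyl member, -69.1 kcal/mol, is higher than that for the methoxy member, -70.9 kcal/mol.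

And the N3-C8 distance at the transition state, set beside the barrier?

In this pair the lower barrier in electronic energy above the separated molecules at ωB97M-V/def2-TZVP//B3LYP-D3(BJ)/def2-SVP in the gas phase goes with the longer N3-C8 distance at the transition state.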